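At the triple bond of the alkyne `c1cc([C:3]#[CH:5])co1`, C3 carries a furan ring and C5 carries one hydrogen. The furan ring is attached through a carbon that has one further ring carbon between it and the ring oxygen. In the borane `C1CO[BH:7]O1`, B7 is bonded to H7 and to two oxygens. The boron stands in a ring of five members: the boron, two oxygens and two methylene carbons joined to each other. The product is `c1cc([C:3](=[CH2:5])[B:7]2OCCO2)co1`. As drawn, from left to right, this step is a hydroboration of an alkyne by a free monomeric borane, boron and hydrogen adding to one side over four centres.

On the product side, two bonds are new. C3-B7 joins the boron to the carbon that bears the furan ring, and C5-H7 places the hydrogen from the borane on the terminal carbon. B7-H7 is gone, and H7 passes from B7 to C5. C3-C5, drawn triple in the alkyne, is drawn double in the product. In the product, C3 is bonded to the furan ring, to B7 and to C5. C5 is a methylene end, with the former H7 and its original hydrogen. B7 has C3 and the two ring oxygens as its three neighbours.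

Both levels are run on one set of geometries, from B3LYP-D3(BJ)/def2-SVP; a reaction energy is the difference between the separate, relaxed molecules of the two sides; the energies are electronic, in the gas phase. This step's reaction energy is -47.5 kcal/mol at B3LYP/def2-SVP and -52.8 kcal/mol at B3LYP-D3(BJ)/def2-SVP, a shift of -5.3 kcal/mol. For this class (155 counted steps), the shift has its median at -5.3 kcal/mol; -7.7 kcal/mol to -4.1 kcal/mol holds eight of ten; this step, one of those counted, lies inside that span. For a further step in this class, the reaction energy at B3LYP-D3(BJ)/def2-SVP is estimated as the one at B3LYP/def2-SVP less 5.3 kcal/mol, with a margin of 2.4 kcal/mol (how far that span reaches from its median); the margin tells how well the one level can stand in for the other in this class, not how accurate either is. Worked on this step, -47.5 kcal/mol less 5.3 kcal/mol makes -52.8 kcal/mol: the value at B3LYP-D3(BJ)/def2-SVP, to the tenth; if the 5.3 kcal/mol is left out, the gap comes to 5.3 kcal/mol.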